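How close can someone come to this barrier and this transition state with nothing but the drawn structures?

Let us take that slowly, beginning with what the forecaster had. The forecaster saw no number from the calculation; it had the structures, the bonds that change, the level and the medium. The step in front of it was `CC(=O)C[S:4]C.C=CC[CH2:6][Cl:9]>>C=CC[CH2:6][S@@+:4](C)CC(C)=O.[Cl-:9]`. The step drawn here, read from left to right, is a bimolecular alkylation of a sulfide by an alkyl halide to a sulfonium salt. Partner A is `C[S:4]CC(C)=O`, which bears S4, and partner B is `C=CC[CH2:6][Cl:9]`, which bears C6 and Cl9.

Read the drawing with me. S4 carries a methyl group and a methylene group, and that methylene leads on to a ketone. C6 is a methylene carbon at the end of a chain, and it carries Cl9. A carbon-carbon double bond stands one further methylene along that chain. S4-C6 forms and C6-Cl9 breaks in the same step.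

Now the reasoning from those structures. The forecaster reasoned that the carbonyl group would make the sulfur a somewhat weaker donor. It thought the double bond would act as an ordinary alkyl substituent. The forecaster judged chloride to be a moderate leaving group. It argued that turning a neutral pair into an ion pair should cost energy even with help from the polar medium. The forecaster inferred a definite figure for the barrier above the encounter complex from these points. The forecaster reasoned that the charge-separated products should be less stable than the neutral reactants, and that the transition state should lie toward the product side. It pictured C6-Cl9 as considerably stretched, and it guessed a length for S4-C6 somewhat beyond the final sulfonium bond. The forecaster concluded that the transition state would be late.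

We can now put these questions to the calculation, one at a time. The path has a single stage, and its saddle point carries a single imaginary frequency of 377i cm-1.

Start with the new bond. The calculation closes the path with an S4-C6 distance of 1.84 Å at the product end of the path. The saddle point has an S4-C6 distance of 2.51 Å at the transition state. The forecast of 2.30 Å for S4-C6 came out 0.21 Å too short.

Then comes the bond that breaks. The path opens with a C6-Cl9 distance of 1.84 Å at the reactant end of the path, and the saddle point has a C6-Cl9 distance of 2.43 Å at the transition state. The forecast of 2.40 Å for C6-Cl9 came out 0.03 Å too short, which counts as a hit.

Lengths are one measure, and bond orders are another, so how far have the two bonds come? The charges are IAO charges and the bond orders are of Wiberg's kind, in the IAO basis, at B3LYP-D3(BJ)/ma-def2-SVP (with p functions on hydrogen). The calculation finds a bond order of 0.36 for S4-C6 at the transition state and a bond order of 0.41 for C6-Cl9. S4-C6 stands at 38% of its change in bond order, and C6-Cl9 stands at 57% of its change in bond order. On average the two forming and breaking bonds stand at 48% of their change in bond order, with a synchronicity of 0.80 at the transition state. The blind forecast that the transition state would be late does not hold: the transition state is central.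

Now the charges. The path begins with S4 with a charge of 0.08 e at the reactant end of the path and Cl9 with a charge of -0.19 e. The saddle point has S4 with a charge of 0.28 e at the transition state and Cl9 with a charge of -0.68 e. Across the two molecules, partner A has given up 0.29 e of charge at the transition state, and partner B has taken up 0.29 e of charge at the transition state. On the frontier orbitals, the gap from the HOMO of partner A to the LUMO of partner B at B3LYP-D3(BJ)/ma-def2-SVP (with p functions on hydrogen), 6.2 eV, and the gap from the HOMO of partner B to the LUMO of partner A at B3LYP-D3(BJ)/ma-def2-SVP (with p functions on hydrogen), 6.1 eV, are about the same.

That leaves the energy, which is where your question ends. Unless something else is named, an energy here is an electronic energy at ωB97M-V/def2-TZVP on geometries from B3LYP-D3(BJ)/ma-def2-SVP (with p functions on hydrogen) in a conductor-like polarizable continuum model of acetonitrile, and a barrier is counted from the complex of the two partners; the geometries were optimised in that medium too. It helps to split the climb into the cost of bending each partner and the interaction between them. The 0.1 kcal/mol of electronic energy to distort partner A, the 27.3 kcal/mol of electronic energy to distort partner B and the electronic interaction energy of -12.5 kcal/mol between them add up to the barrier of 14.9 kcal/mol in electronic energy above the separated molecules at B3LYP-D3(BJ)/ma-def2-SVP (with p functions on hydrogen) in a conductor-like polarizable continuum model of acetonitrile. Between the two ends of the path stands a reaction energy of -0.4 kcal/mol in electronic energy between the minima at the two ends of the path at ωB97M-V/def2-TZVP//B3LYP-D3(BJ)/ma-def2-SVP (with p functions on hydrogen) in a conductor-like polarizable continuum model of acetonitrile. The climb itself comes out as a barrier of 26.1 kcal/mol in electronic energy above the complex of the two partners at ωB97M-V/def2-TZVP//B3LYP-D3(BJ)/ma-def2-SVP (with p functions on hydrogen) in a conductor-like polarizable continuum model of acetonitrile. The blind forecast of 25.0 kcal/mol for the barrier in electronic energy above the complex of the two partners at ωB97M-V/def2-TZVP//B3LYP-D3(BJ)/ma-def2-SVP (with p functions on hydrogen) in a conductor-like polarizable continuum model of acetonitrile came out 1.1 kcal/mol too low, which counts as a hit.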